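Which groups sit on the reacting atoms of `CCC[C:6](/[CH:8]=[C:1](/C)[O:7][C:2](C)=O)=[N:3]\C>>CCC/[C:6](=[CH:8]/[C:1](C)=[O:7])[N:3](C)[C:2](C)=O`?

As drawn, from left to right, this step is a 1,5-shift of an acyl group from oxygen to nitrogen.

What is the molecule on the left, `CCC[C:6](/[CH:8]=[C:1](/C)[O:7][C:2](C)=O)=[N:3]\C`? It is an imine and an enol ester in one chain of atoms, with N3 and O7 at the two ends of the stretch N3, C6, C8, C1, O7. N3 carries a methyl group and is double-bonded to C6. C6 bears a propyl group and is joined to C8, which has one hydrogen and a double bond to C1. C1 carries a methyl group and O7. O7 is bonded to C2, the carbonyl carbon of an acetyl group.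

What is the molecule on the right, `CCC/[C:6](=[CH:8]/[C:1](C)=[O:7])[N:3](C)[C:2](C)=O`? It is an enamide that also holds a ketone. N3 carries the methyl group and the acetyl group, and it stands on C6 by a single bond. C6 is double-bonded to C8, and O7 is the carbonyl oxygen of the ketone at C1.

Which bonds are new and which are gone? N3-C2 forms and O7-C2 breaks: C2 passes from O7 to N3 with its methyl group and its carbonyl oxygen. C6-C8 rises to a double bond, and C1-O7 rises to a double bond. N3-C6 drops to a single bond, and C8-C1 drops to a single bond.

All energies are electronic energies in the gas phase; each reaction energy is taken between the reactant and the product, each at its lowest located minimum; only the level of the energy changes: the geometries are those of B3LYP-D3(BJ)/def2-SVP.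

This step's reaction energy is -10.6 kcal/mol at B3LYP-D3(BJ)/def2-SVP and -9.9 kcal/mol at B3LYP-D3(BJ)/def2-TZVP: the reaction energy shifts by +0.7 kcal/mol.

In this class, with 156 steps counted, the shift has a median of +1.5 kcal/mol, eight of ten from +0.6 kcal/mol to +2.4 kcal/mol; this step, one of those counted, lies inside that span.

With a further step of this class in hand, the class's rule gives its reaction energy at B3LYP-D3(BJ)/def2-TZVP as the one at B3LYP-D3(BJ)/def2-SVP plus 1.5 kcal/mol, with a margin of 0.9 kcal/mol, as far as that span reaches from the median; the margin is on the shift between the two levels alone, not on how accurate either level is.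

Worked on this step, -10.6 kcal/mol plus 1.5 kcal/mol makes -9.1 kcal/mol; the calculation at B3LYP-D3(BJ)/def2-TZVP has -9.9 kcal/mol, 0.8 kcal/mol away, inside the margin.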